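How high is the barrier of this step, and which of its several numbers should I quote?

Start with the drawing: `C=C[C:7]([CH:4]=[CH2:8])=[O:3].CC(C)O[CH:5]=[CH2:1]>>C=C[C:7]1=[CH:4][CH2:8][CH2:1][C@@H:5](OC(C)C)[O:3]1`. In the first molecule C7 carries the carbonyl oxygen O3 and two vinyl groups, one of which is C4 and C8. In the second molecule the isopropoxy group sits on C5, and C1 is the bare methylene end of the double bond. Two bonds form, C8-C1 and O3-C5, closing a six-membered ring of O3, C7, C4, C8, C1 and C5. C4-C7 rises to a double bond. C7-O3 drops to a single bond, C8-C4 drops to a single bond, and C1-C5 drops to a single bond.

As drawn, from left to right, this step is a hetero-Diels-Alder reaction of a heterodiene with an alkene.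

From the structures alone, a forecaster reasoned as follows. The enol ether should be a strongly activating partner for the ketone. The forecaster expected push-pull polarization to ease the climb. It also thought that the climb should cost something because the diene would have to adopt the s-cis arrangement and lose conjugation. On the energy of the whole step, the forecaster reasoned that two pi bonds would trade for two sigma bonds. That trade should lose some driving force because a carbonyl pi bond should be stronger than an ordinary carbon-carbon pi bond. The vinyl group conjugated in the product should still leave the step clearly downhill.

Now for the numbers. The setting, unless another is named: electronic energy, ωB97M-V/def2-TZVP//B3LYP-D3(BJ)/def2-SVP, the gas phase, with a barrier measured from the separated molecules.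

On that footing the calculation arrives at a barrier that comes to 12.9 kcal/mol in electronic energy above the separated molecules at ωB97M-V/def2-TZVP//B3LYP-D3(BJ)/def2-SVP in the gas phase. The blind forecast of 19.0 kcal/mol for the barrier in electronic energy above the separated molecules at ωB97M-V/def2-TZVP//B3LYP-D3(BJ)/def2-SVP in the gas phase proved 6.1 kcal/mol too high.

Now climb the ladder of energies, one rung at a time. The first rung holds a barrier that comes to 14.6 kcal/mol in electronic energy with zero-point energy above the separated molecules at ωB97M-V/def2-TZVP//B3LYP-D3(BJ)/def2-SVP in the gas phase. The next rung holds a barrier that comes to 13.8 kcal/mol in enthalpy above the separated molecules at ωB97M-V/def2-TZVP//B3LYP-D3(BJ)/def2-SVP in the gas phase. The third rung brings a barrier that comes to 27.6 kcal/mol in free energy (harmonic, 1 atm) above the separated molecules at ωB97M-V/def2-TZVP//B3LYP-D3(BJ)/def2-SVP in the gas phase.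

The treatment of low modes after Grimme places each vibration's entropy between that of a harmonic oscillator and that of a free rotor, the softer the vibration the closer to the rotor, while zero-point energy and enthalpy stay harmonic. With it the saddle point stands at a barrier that comes to 28.1 kcal/mol in free energy (low modes after Grimme, 1 atm) above the separated molecules at ωB97M-V/def2-TZVP//B3LYP-D3(BJ)/def2-SVP in the gas phase. The standard state is the final rung, with a barrier that comes to 26.2 kcal/mol in free energy (low modes after Grimme, 1 M) above the separated molecules at ωB97M-V/def2-TZVP//B3LYP-D3(BJ)/def2-SVP in the gas phase. Its harmonic counterpart is a barrier that comes to 25.7 kcal/mol in free energy (harmonic, 1 M) above the separated molecules at ωB97M-V/def2-TZVP//B3LYP-D3(BJ)/def2-SVP in the gas phase.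

Last, look at where the step leads. The product lies at a reaction energy of -37.4 kcal/mol in electronic energy between the separate, relaxed molecules of the two sides at ωB97M-V/def2-TZVP//B3LYP-D3(BJ)/def2-SVP in the gas phase. The blind forecast of -25.0 kcal/mol for the reaction energy in electronic energy between the separate, relaxed molecules of the two sides at ωB97M-V/def2-TZVP//B3LYP-D3(BJ)/def2-SVP in the gas phase proved 12.4 kcal/mol too high. The path itself spans a reaction energy of -31.5 kcal/mol in electronic energy between the minima at the two ends of the path at ωB97M-V/def2-TZVP//B3LYP-D3(BJ)/def2-SVP in the gas phase. Its geometry method shows a reaction energy of -30.2 kcal/mol in electronic energy between the minima at the two ends of the path at B3LYP-D3(BJ)/def2-SVP in the gas phase.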